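Begin at the reactant end of the path, before any bond has started to change. The step as drawn runs like this: `O=[S:3]1(=O)[CH2:6][CH:4]=[CH:1][C@H:2]1c1ncco1>>O=[S:3]=O.c1coc(/[CH:2]=[CH:1]\[CH:4]=[CH2:6])n1`. As drawn, from left to right, this step is a cheletropic loss of sulfur dioxide from a 3-sulfolene to a diene.

What do you have on the left? One molecule with a five-membered ring, and you can walk round that ring atom by atom. Start at S3, the sulfur, which carries two oxygens, each drawn with a double bond. From S3 you step to C6, a methylene carbon with two hydrogens. C6 is bonded to C4, and C4 is joined to C1 by the one carbon-carbon double bond of the ring. C4 and C1 each carry one hydrogen. From C1 you step to C2, the fifth ring atom, which is bonded back to S3.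

What sits on the reacting atoms? Look at C2: it is the one carbon of the ring with a group other than hydrogen. Beside its one hydrogen it bears an oxazole ring, attached through the oxazole carbon that stands between the nitrogen and the oxygen. C2 is also a stereocentre, drawn with a defined configuration. So the sulfur has two different carbon neighbours: plain methylene C6 on one side, and C2 with its oxazole ring on the other.

Now, which bonds change? Two bonds break, and both of them are bonds to sulfur: C6-S3 and C2-S3. S3 leaves with both its oxygens as sulfur dioxide, and neither of its sulfur-oxygen bonds is among those that change. What about the four carbons? They stay linked as a chain, running C6, C4, C1, C2, and the bonding inside that chain shifts. C6-C4 rises to a double bond. C1-C2 rises to a double bond. C4-C1 drops to a single bond. The double bond in the middle of the chain has thus given way to two double bonds at its ends.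

And what do you hold on the right? Sulfur dioxide and an open-chain diene. One end of the diene is the methylene carbon C6. The other end is C2, still bearing its oxazole ring. The C1-C2 double bond is drawn cis, with the oxazole ring and C4 on the same side.

Counted from the minimum at the reactant end of the path, the energies are electronic, at B3LYP-D3(BJ)/def2-SVP in the gas phase; how far a bond has come is measured by the share made of its change in Wiberg bond order from end to end of the path. 16.5 kcal/mol is the barrier, -2.9 kcal/mol the reaction energy. The saddle point in numbers: C6-S3 2.19 Å (bond order 0.43) and C2-S3 2.49 Å (bond order 0.24). The 408 steps of its class, computed alike, have a median of 54% for how far the two breaking bonds have come at the saddle point, and eight of ten lie between 50% and 58%; here it is 54% on the mean: this step lies inside that span. Up to a reaction energy of +1.1 kcal/mol, their median, these steps make up the half with the lower reaction energies, with saddle points at a median of 54%; the other half at 55%: within a point of each other: in this class the two halves do not part; this step is of the half with the lower reaction energies. Three classes, computed alike and ordered by their median reaction energies, each with that median and, behind it, the median of how far the bonds have come at its saddle points: 196 steps of the kind a retro-Diels-Alder loss of dinitrogen from the bicyclic adduct of an azine and an alkene: -35.2 kcal/mol, 39%; 251 steps of the kind a [2+2] cycloaddition of two ketenes to a 4-alkylidene beta-lactone (the diketene type): -30.8 kcal/mol, 33%; this step's own class, 408 steps: +1.1 kcal/mol, 54%. Eight of ten or more of the steps of this step's class keep within 4 points of its median; allow for as much on a next step of the class. For steps of this kind the more reliable ωB97M-V/def2-TZVP puts the barrier about 14 kcal/mol higher than B3LYP-D3(BJ)/def2-SVP does, which would make it about 30 kcal/mol for this step. For steps of this kind ωB97M-V/def2-TZVP puts the reaction energy about 13 kcal/mol higher than B3LYP-D3(BJ)/def2-SVP does, which would make it about +10 kcal/mol for this step. In electronic energy the step is therefore uphill, not downhill. At ωB97M-V/def2-TZVP the median reaction energy for this step's class would be about +14 kcal/mol in place of +1.1 kcal/mol.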